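The reaction `C[c:6]1[n:11][n:3][cH:10][n:4][n:7]1.O=[N+]([O-])/[CH:2]=[CH:8]/C(F)(F)F>>C[C@:6]12[N:11]=[N:3][C@H:10]([N:4]=[N:7]1)[C@H:2]([N+](=O)[O-])[C@H:8]2C(F)(F)F` asks for two new bonds, C6-C8 and C10-C2, and no bond breaks outright; every other change is a change of bond order. The tetrazine `C[c:6]1[n:11][n:3][cH:10][n:4][n:7]1` is a six-membered ring of four nitrogen atoms and two carbon atoms. C6 carries the methyl group and C10 carries a hydrogen, and these two carbons stand opposite each other in the ring, linked on one side through N11 and N3 and on the other through N7 and N4. The alkene `O=[N+]([O-])/[CH:2]=[CH:8]/C(F)(F)F` supplies the other two carbons: C2 carries the nitro group, C8 carries the trifluoromethyl group, each also carries a hydrogen, and the two groups are drawn on opposite sides of the double bond C8-C2. Reading the labels across the arrow, the trifluoromethyl carbon C8 ends up on the methyl carbon C6, and the nitro carbon C2 ends up on the ring carbon C10 that bears the hydrogen. C8-C2 drops to a single bond. C6 then binds the methyl carbon, N11, N7 and C8, and C10 binds its hydrogen, N3, N4 and C2, all through single bonds. The product `C[C@:6]12[N:11]=[N:3][C@H:10]([N:4]=[N:7]1)[C@H:2]([N+](=O)[O-])[C@H:8]2C(F)(F)F` keeps all four nitrogen atoms: it is a bicycle whose bridgeheads C6 and C10 are joined by three bridges of two atoms each, namely N11 and N3, N7 and N4, C8 and C2. Three six-membered rings can be traced in it, and C2, C8, C6 and C10 are all stereocentres as drawn. Nothing leaves in this step. The question that remains is how high the saddle point lies on the way from the two molecules to the bicycle. No structure was relaxed in a solvent: each number there rests on single points at the gas-phase geometries and is set against the gas phase; energies are electronic, at B3LYP-D3(BJ)/def2-SVP, the barrier counted from the complex of the two partners; 0.5 kcal/mol or less counts as about the same. For this addition the calculation finds a barrier of 21.1 kcal/mol in the gas phase. Acetonitrile leaves the barrier unchanged to the tenth of a kcal/mol in the conductor-like model and raises it by 1.5 kcal/mol in SMD: the first counts as about the same as in the gas phase. Toluene raises the barrier by 0.1 kcal/mol in the conductor-like model and raises it by 1.8 kcal/mol in SMD: the first counts as about the same as in the gas phase. In the conductor-like model the barrier comes out about the same in acetonitrile and in toluene: 0.1 kcal/mol apart. The charges are IAO charges. The labelled atoms are, as drawn, the six ring atoms C6, N11, N3, C10, N4 and N7 of the tetrazine and the alkene carbons C2 and C8; at them C6-C8 and C10-C2 form, C8-C2 and the four ring bonds C6-N7, C6-N11, N4-C10 and N3-C10 drop to single bonds, and N7-N4 and N11-N3 rise to double bonds. Signs aside, the labelled atoms bear about as much charge at the transition state as at the reactant end of the path. Of every 100 steps computed alike whose labelled atoms bear about as much charge, signs aside, at the transition state, acetonitrile in the conductor-like model lowers the barrier in 55, leaves it about the same in 33 and raises it in 12: this step is one of the 33 with about the same barrier; in SMD acetonitrile raises this step's barrier.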